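`CC(=O)[CH:1]=[N+:4]=[N-:8].CS(=O)(=O)[C:5](C)=[CH2:3]`

Notes to self on the ring of reacting atoms. The ring at the transition state has five members: C1, N4 and N8 from the diazo compound, C3 and C5 from the alkene. Going round it: C1, N4, N8, C3, C5 and back to C1.

The diazo partner is `CC(=O)[CH:1]=[N+:4]=[N-:8]`. C1 carries the acetyl group and one hydrogen, N4 is drawn with the positive formal charge, and N8 at the end of the chain is drawn with the negative one. The alkene partner is `CS(=O)(=O)[C:5](C)=[CH2:3]`. C5 carries a methyl group and the methylsulfonyl group; C3 is the methylene end. The product is `CC(=O)[C@H:1]1[N:4]=[N:8][CH2:3][C@@:5]1(C)S(C)(=O)=O`, a ring in which C1 and C5 are neighbours and are both stereocentres as drawn.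

Bookkeeping from the drawings. Two bonds form: C1-C5 forms, and N8-C3 forms. The double bond C1-N4 drops to a single bond. Likewise C5-C3 drops to a single bond. N4 and N8 stay joined by a double bond in both drawings, and the formal charges are gone in the product. At the transition state, the carbonyl of the acetyl group lies s-trans to the reacting C1-N4 double bond.

Questions I want answered as I walk from the reactant end to the product end. Does the path run in one go, or is there a stop on the way? Where in the stretch of bond changes does the transition state lie? How far has each of the two new bonds come there? How high is the top?

Conventions, so that I do not trip over them when I reread this: bond orders are Wiberg bond orders in the IAO basis and charges are IAO charges. For the energies, what follows is electronic energy at B3LYP-D3(BJ)/def2-SVP in the gas phase wherever nothing else is named, with each barrier counted from the complex of the two partners.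

On the overall form, the path has a single stage.

Start at the reactant end and look at the two gaps, carbon to carbon and nitrogen to carbon. In the calculation, 3% into the stretch of the path in which the bonds change, the electronic energy at B3LYP-D3(BJ)/def2-SVP in the gas phase stands at 11.3 kcal/mol above the complex of the two partners; C1-C5 is 2.72 Å long (bond order 0.05), N8-C3 is 2.56 Å long (0.06).

Next thing to look at is the top of the profile and the same two contacts there. As for its place, the transition state comes at 50% of the stretch of the path in which the bonds change. The geometry optimised for the saddle point goes with these values: 50% into the stretch of the path in which the bonds change, the electronic energy at B3LYP-D3(BJ)/def2-SVP in the gas phase stands at 23.9 kcal/mol above the complex of the two partners; C1-C5 is 2.23 Å long (bond order 0.37), N8-C3 is 2.08 Å long (0.42). Which of the two new bonds has come further at that point? By the computed bond orders, at the transition state, N8-C3 and C1-C5 are about equally far along. And judged by how far the bond changes have come, the transition state is central.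

How high is it, then? The path's own top corresponds to a barrier in electronic energy above the complex of the two partners at B3LYP-D3(BJ)/def2-SVP in the gas phase that comes to 23.9 kcal/mol. A single-point energy on the same geometries yields a barrier in electronic energy above the complex of the two partners at ωB97M-V/def2-TZVP//B3LYP-D3(BJ)/def2-SVP in the gas phase that comes to 26.7 kcal/mol.

I also noted the halfway marks of the two new bonds: N8-C3 reaches half of its change at 55% of the stretch of the path in which the bonds change, and C1-C5 reaches half of its change at 57% of that stretch.

Finally the product end. Look at the same two contacts again, which are ring bonds in the drawn product, and at the sign of the energy. Here the computed path says that 97% into the stretch of the path in which the bonds change, the electronic energy at B3LYP-D3(BJ)/def2-SVP in the gas phase stands at 2.6 kcal/mol below the complex of the two partners; C1-C5 is 1.73 Å long (bond order 0.88), N8-C3 is 1.58 Å long (0.93).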